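The reactant is an open chain in which a central carbon bearing a terminal methylene group links two arms: an aldimine carbon doubly bonded to an imine nitrogen, and a carbon that carries a methyl group, a hydrogen and a primary amino group. In the product the two arms have exchanged their functions; the methyl-bearing carbon is now a ketimine carbon, and the former aldimine carbon is a methylene group with a primary amino group.

`[H]/[N:5]=[CH:8]/C(=C)[CH:6](C)[NH2:4]>>[H]/[N:4]=[C:6](\C)C(=C)[CH2:8][NH2:5]`

Two hydrogens change places in the same step: C8-H6 forms, N5-H4 forms, C6-H6 breaks and N4-H4 breaks. The reacting atoms form a ring of six atoms at the transition state.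

The Wiberg bond orders (IAO basis, at B3LYP-D3(BJ)/def2-SVP) of the bonds that change, each at the reactant end of the path, at the transition state and at the product end: C8-H6 0.00, 0.48, 0.93; N5-H4 0.03, 0.20, 0.90; C6-H6 0.91, 0.25, 0.00; N4-H4 0.90, 0.70, 0.03; C6-N4 1.01, 1.43, 1.86; C8-N5 1.90, 1.49, 1.03.

H6 is the hydrogen on the methyl-bearing carbon of the reactant, and H4 is one of the two hydrogens of the amino group; among the bonds that form or break the one furthest along at the transition state is C6-H6, which breaks, at 72% of its change in bond order; the one least far along is N5-H4, which forms, at 19%. C6 and C8 are the two carbons attached to the central methylene-bearing carbon, and H6 passes from one to the other across that carbon. In the vibrational analysis, the transition state has a single imaginary frequency of 1099i cm-1; of the stretching of the four forming and breaking bonds in that mode C6-H6 and C8-H6 make up the largest shares, 46% and 46%.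

In e, and in the order given above, the named atoms bear these IAO charges, at B3LYP-D3(BJ)/def2-SVP: H6 0.10, -0.06, 0.11; C6 0.02, 0.19, 0.18; N4 -0.56, -0.41, -0.44; H4 0.24, 0.27, 0.24; N5 -0.43, -0.56, -0.56; C8 0.05, -0.02, -0.12.

H6 is bonded to carbon at both ends of the path, to C6 in the reactant and to C8 in the product, and H6 is more negative at the transition state than at either end of the path: by 0.16 e than at the reactant end, by 0.17 e than at the product end. C6 and N4 are bonded to each other; they make up the amine arm of the reactant and the ketimine group of the product, and C6-N4 rises to a double bond in the drawing. For this pair, the two largest shifts toward positive charge among the named atoms on the way to the transition state are C6's and N4's: 0.17 e and 0.15 e. N4 is the nitrogen that bears H4 in the reactant, whereas N5 is the imine nitrogen that bears it in the product. Within the ring of reacting atoms, the bond furthest along, C6-H6, joins H6 and C6; N4 lies at no end of C6-H6 or N5-H4.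

For the exchange of H6 and H4 between the two arms the calculation gives a barrier of 69.2 kcal/mol in electronic energy above the minimum at the reactant end of the path at ωB97M-V/def2-TZVP//B3LYP-D3(BJ)/def2-SVP in the gas phase.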